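`N#CC[N+:3]([B-:6](Cl)(Cl)[CH2:1][CH:9]=[CH2:4])=[CH2:8]`

In the reactant, B6 carries two chlorine atoms and an allyl group, attached through C1, whose double bond lies between C9 and C4. N3 is bonded to B6, to the methylene carbon C8 by a double bond, and to a second methylene carbon that bears the cyano group. The formal charges are plus on N3 and minus on B6. The reaction as drawn is `N#CC[N+:3]([B-:6](Cl)(Cl)[CH2:1][CH:9]=[CH2:4])=[CH2:8]>>N#CC[N:3]([B:6](Cl)Cl)[CH2:8][CH2:4][CH:9]=[CH2:1]`. The step drawn here, read from left to right, is a transfer of the allyl group from boron to the imine carbon within the adduct of an allylborane with an imine, over a ring of six, giving an aminoborane. The new bond C4-C8 forms between two methylene ends, C4 of the allyl group and C8 of the imine. C1-B6 breaks, and the allyl group leaves boron. C9-C1 rises to a double bond, while C4-C9 and N3-C8 each drop to a single bond. In the product, C8 heads a chain of four carbons, C8, C4, C9 and C1, with a terminal double bond between C9 and C1. B6 has three neighbours, N3 and the two chlorine atoms, and neither B6 nor N3 bears a formal charge. Each barrier stands above the reactant at its lowest located minimum; the structures are the gas-phase ones throughout, and a solvent model is laid on them in single-point calculations; every barrier here is an electronic energy at B3LYP-D3(BJ)/def2-SVP. This step's barrier stands at 2.9 kcal/mol in the gas phase and at 3.1 kcal/mol in a conductor-like polarizable continuum model of acetonitrile; that makes a shift of +0.2 kcal/mol. In the class as counted, 81 steps, the same change of medium shifts the barrier by +2.1 kcal/mol in the median, and by +0.9 kcal/mol to +3.2 kcal/mol in eight of ten; this step, itself counted, lies below that span. As for a further step of this class, to get the barrier in the conductor-like model of acetonitrile, add 2.1 kcal/mol to the one in the gas phase; the margin on that is 1.2 kcal/mol, the span's greatest distance from the median; what the margin covers is the shift's spread among the counted steps, not a model's error; with 1.2 kcal/mol of margin on 2.1 kcal/mol, eight cases of ten share the sign of the shift, while its size runs from +0.9 kcal/mol to +3.2 kcal/mol. Carried out on this step, the rule gives 2.9 kcal/mol plus 2.1 kcal/mol, that is 5.0 kcal/mol, and the calculation in the conductor-like model of acetonitrile has 3.1 kcal/mol; the two lie 1.9 kcal/mol apart, outside the margin; had nothing been added, only 0.2 kcal/mol would lie between the two: this step is served better without the rule.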